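I read the groups straight off the drawing: `O=[C:8]=[C:9](Cl)Cl.COC(C)(C)[C:7]#[CH:2]>>COC(C)(C)[C:7]1=[CH:2][C:9](Cl)(Cl)[C:8]1=O`. Partner A is `O=[C:8]=[C:9](Cl)Cl`, which bears C8 and C9, and partner B is `[CH:2]#[C:7]C(C)(C)OC`, which bears C2 and C7. C9 carries two chlorine atoms. C8 holds a double bond to oxygen. C2 carries one hydrogen. C7 carries a carbon with two methyl groups and a methoxy group. As drawn, from left to right, this step is a [2+2] cycloaddition of a ketene with an alkyne to a cyclobutenone.

Now the bookkeeping. Two bonds form: C9-C2 and C8-C7. C9-C8 drops to a single bond. C7-C2 is drawn triple on the left and double on the right. The product holds a four-membered ring.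

I write down what is open. Do the two new bonds grow in step, or does one run ahead? Where between reactant and product does the saddle point lie? Which partner gives electrons? How high is the climb?

I start with the geometry. The optimised saddle point has C9-C2 at 2.84 Å and C8-C7 at 1.79 Å at the transition state. It also has a single imaginary frequency of 201i cm-1. C8-C7 makes up 99% of the stretching of the two forming bonds in the imaginary mode.

Next I want a scale for progress. By bond order is meant the Wiberg bond order in the IAO basis, by charge the IAO charge, at B3LYP-D3(BJ)/def2-SVP. The calculation finds C8-C7 with a bond order of 0.48 at the transition state and C9-C2 with a bond order of 0.11. That settles my first question: at the transition state, C8-C7 is further along than C9-C2.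

On to the position of this point. The transition state is early, and the two forming bonds have made 29% of their change in bond order on average at the transition state.

Now the electrons. I look at the charge flow between the partners. Partner B has given up 0.28 e of charge at the transition state. I check the carbon that bears the oxygen. C8 has a charge of 0.42 e on C8 at the reactant end of the path, and then a charge of 0.31 e on C8 at the transition state.

Only the energies remain. Unless something else is named, an energy here is an enthalpy at ωB97X-D/def2-TZVP on geometries from B3LYP-D3(BJ)/def2-SVP in the gas phase and a barrier is counted from the separated molecules. How high is the climb? In the calculation I get a 17.6 kcal/mol barrier in enthalpy above the separated molecules at ωB97X-D/def2-TZVP//B3LYP-D3(BJ)/def2-SVP in the gas phase. Where does the step end? The computed answer is a reaction energy of -54.6 kcal/mol in enthalpy between the separate, relaxed molecules of the two sides at ωB97X-D/def2-TZVP//B3LYP-D3(BJ)/def2-SVP in the gas phase.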